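Two bonds have to be made in `N#CC[N:3]=[N+:9]=[N-:4].C[C:6]#[C:2]c1ccccn1>>C[c:6]1[n:4][n:9][n:3](CC#N)[c:2]1-c1ccccn1`: N3-C2 and N4-C6. No bond has to break outright. C2-C6, drawn as a triple bond, stays joined and ends inside the new ring, and N9-N4 stays joined too. In the azide `N#CC[N:3]=[N+:9]=[N-:4]`, a chain of three nitrogens, N3 carries the cyanomethyl group, N9 a formal positive charge and N4 a formal negative charge. In the alkyne `C[C:6]#[C:2]c1ccccn1`, C2 carries a pyridine ring and C6 a methyl group. Closing N3-C2 and N4-C6 ties the ends of the azide chain to the alkyne carbons. The product `Cc1nnn(CC#N)c1-c1ccccn1` holds a five-membered ring of three nitrogens and two carbons, and the cyano group takes no part in the drawn change.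

The step drawn here, read from left to right, is a 1,3-dipolar cycloaddition of an azide to an alkyne.

How high is the barrier of this step? From which starting point is it counted, how far does the number move with the level of theory, and how far with the medium?

What follows is electronic energy at ωB97M-V/def2-TZVP on geometries from B3LYP-D3(BJ)/def2-SVP in the gas phase, with each barrier counted from the separated molecules, wherever nothing else is named. The saddle point of the step carries a 16.8 kcal/mol barrier in electronic energy above the separated molecules at ωB97M-V/def2-TZVP//B3LYP-D3(BJ)/def2-SVP in the gas phase. The separated molecules are one possible zero. The two partners also form a complex, a minimum at the reactant end of the path, and that minimum is a second zero. From it the same saddle point carries a 26.8 kcal/mol barrier in electronic energy above the complex of the two partners at ωB97M-V/def2-TZVP//B3LYP-D3(BJ)/def2-SVP in the gas phase. Counted from the complex of the two partners the barrier in electronic energy at B3LYP-D3(BJ)/def2-SVP in the gas phase is 13.9 kcal/mol higher than counted from the separated molecules. The depth of the complex is no sharp number here: in a double-zeta basis close partners borrow each other's basis functions, and that lowers both the complex and the transition state by a few kcal/mol against the separated molecules.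

The level of theory is the next setting to vary. How far do the numbers move when the geometries stay as they are and only the energy evaluation is replaced? One set of structures, the saddle point and the minima on both sides as optimised at B3LYP-D3(BJ)/def2-SVP, gives a barrier in electronic energy above the separated molecules in the gas phase of 10.2 kcal/mol at B3LYP-D3(BJ)/def2-SVP, 14.9 kcal/mol at B3LYP-D3(BJ)/def2-TZVP, 10.5 kcal/mol at PBE0-D3(BJ)/def2-SVP, 14.6 kcal/mol at ωB97X-D/def2-SVP and 16.8 kcal/mol at ωB97M-V/def2-TZVP. Taking the level of the geometry as the reference, in electronic energy in the gas phase, the change from B3LYP-D3(BJ)/def2-SVP to B3LYP-D3(BJ)/def2-TZVP//B3LYP-D3(BJ)/def2-SVP raises the barrier, counted from the separated molecules, by 4.7 kcal/mol. With the reference unchanged, in electronic energy in the gas phase, the change from B3LYP-D3(BJ)/def2-SVP to PBE0-D3(BJ)/def2-SVP//B3LYP-D3(BJ)/def2-SVP moves the barrier, counted from the separated molecules, by 0.3 kcal/mol: the two values count as about the same. The third comparison runs the same way: in electronic energy in the gas phase, the change from B3LYP-D3(BJ)/def2-SVP to ωB97X-D/def2-SVP//B3LYP-D3(BJ)/def2-SVP raises the barrier, counted from the separated molecules, by 4.4 kcal/mol.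

The medium comes last, with two solvents, each treated by two continuum models. Going from the gas phase to a conductor-like polarizable continuum model of acetonitrile at B3LYP-D3(BJ)/def2-SVP, in electronic energy, raises the barrier, counted from the separated molecules, by 4.3 kcal/mol, and going from the gas phase to the SMD (solvation model based on density) continuum model of acetonitrile at B3LYP-D3(BJ)/def2-SVP, in electronic energy, raises the barrier, counted from the separated molecules, by 3.5 kcal/mol. For the other solvent, going from the gas phase to a conductor-like polarizable continuum model of toluene at B3LYP-D3(BJ)/def2-SVP, in electronic energy, raises the barrier, counted from the separated molecules, by 2.3 kcal/mol. The second model of that solvent completes the comparison: going from the gas phase to the SMD (solvation model based on density) continuum model of toluene at B3LYP-D3(BJ)/def2-SVP, in electronic energy, moves the barrier, counted from the separated molecules, by 1.0 kcal/mol: the two values count as about the same.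

What remains is where the step leads. The step has a -66.9 kcal/mol reaction energy in electronic energy between the minima at the two ends of the path at ωB97M-V/def2-TZVP//B3LYP-D3(BJ)/def2-SVP in the gas phase. The path has a -63.9 kcal/mol reaction energy in electronic energy between the minima at the two ends of the path at B3LYP-D3(BJ)/def2-SVP in the gas phase.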